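`O=[N+]([O-])c1ccc(/[CH:2]=[CH:7]/[CH2:5][S:1][C:8]#[N:9])cc1>>O=[N+]([O-])c1ccc([C@H:2]([N:9]=[C:8]=[S:1])[CH:7]=[CH2:5])cc1`

`C/[CH:2]=[CH:7]/[CH2:5][S:1][C:8]#[N:9]>>C[C@@H:2]([CH:7]=[CH2:5])[N:9]=[C:8]=[S:1]`

The two reactions drawn here belong to one class: read from left to right, each is a [3,3]-sigmatropic rearrangement of an allylic cyanate or thiocyanate to an isocyanate or isothiocyanate.

Same in both: the six-atom chain C2, C7, C5, S1, C8, N9. The 4-nitrophenyl member and the methyl member each start as an allylic thiocyanate. C2 and C7 share a double bond, C7 is singly bonded to the methylene carbon C5, C5 carries S1, and S1 carries the cyano group, with C8 triple-bonded to N9.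

One bond forms and one breaks, the same pair in both reactions: N9-C2 forms, joining the two ends of the chain, and S1-C5 breaks. C5-C7 rises to a double bond. C7-C2 drops to a single bond. C8-S1 rises to a double bond. N9-C8 goes from triple to double.

The one thing changed is the group on C2. In the 4-nitrophenyl member, C2 carries a benzene ring with a nitro group para to the point of attachment. In the methyl member, C2 carries a methyl group. Either way the group sits directly on an atom that gains a bond, the new N9-C2, and it stays on C2 in the product.

The products are allylic isothiocyanates. C2 is now a saturated carbon, a stereocentre as drawn, holding one hydrogen, the varied group, N9 and a vinyl group made of C7 and C5. N9, C8 and S1 make up the isothiocyanate group, with a double bond on each side of C8.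

For either member a barrier is the height above the reactant at its lowest located minimum; each structure is the one optimised in the gas phase, and the solvent model is laid on it by a single point; two barriers that lie 1.0 kcal/mol or less apart count as too close to call; the kind of energy and the level stay the same throughout: electronic energy, at B3LYP-D3(BJ)/def2-SVP.

In the gas phase the calculation gives 18.8 kcal/mol for the 4-nitrophenyl member and 16.9 kcal/mol for the methyl member: the methyl member has the lower one, by 1.9 kcal/mol.

In a conductor-like polarizable continuum model of toluene the barrier is 19.3 kcal/mol for the 4-nitrophenyl member and 17.0 kcal/mol for the methyl member; the methyl member's is the lower by 2.3 kcal/mol.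

From the gas phase to the conductor-like model of toluene the 4-nitrophenyl member's barrier moves by +0.5 kcal/mol and the methyl member's by +0.1 kcal/mol: the gap (the methyl member's barrier less the 4-nitrophenyl member's) goes from -1.9 kcal/mol to -2.3 kcal/mol and so moves by 0.4 kcal/mol.

Taking the counted pairs of the class together, 206 pairs of 148 reactions, a barrier's move has a median size of 0.6 kcal/mol, a gap's move one of 0.4 kcal/mol, and eight of ten gaps move by no more than 1.1 kcal/mol; where the gap is called in the gas phase, in 141 pairs, the order holds in the conductor-like model of toluene in 137, turns in none and is too close to call in 4; this pair is one of those counted.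

When a further pair of the class is taken up, the gap in the conductor-like model of toluene is estimated as the gap in the gas phase, plus or minus 1.1 kcal/mol in eight cases of ten; against a gap's 0.4 kcal/mol, a barrier's own median move is 0.6 kcal/mol: more, but not twice as much; these numbers leave aside how near the continuum model comes to the truth.

Worked on this pair: a move of 0.4 kcal/mol, within the 1.1 kcal/mol that eight of ten keep; and the order stands: the lower barrier is the methyl member's in the gas phase and in the conductor-like model of toluene.

How often such an estimate holds was counted on some computed cases of the class; for further cases it may hold less often.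

Outside that comparison, on the same geometries, the more reliable ωB97M-V/def2-TZVP gives gas-phase barriers of 27.3 kcal/mol for the 4-nitrophenyl member and 25.2 kcal/mol for the methyl member.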